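Which bonds have to be made and broken in `COc1ccc([C:6](=O)[O:7]/[CH:9]=[CH:5]\[C:3](C)=[O:1])cc1>>COc1ccc([C:6](=O)[O:1]/[C:3](C)=[CH:5]\[CH:9]=[O:7])cc1`? O1-C6 has to be made, and O7-C6 has to be broken. The step drawn here, read from left to right, is a 1,5-shift of an acyl group between the two oxygens of an enol ester of a 1,3-dicarbonyl compound. What are you looking at on the left? The reactant is an ester of para-methoxybenzoic acid. Its acyl carbon, C6, bears the aryl ring, a carbonyl oxygen that carries no label, and O7. And what stands on the other side of O7? That is C9, a carbon with one hydrogen, double-bonded to C5, which also bears one hydrogen. C5 is joined to C3, the carbonyl carbon of a methyl ketone: C3 bears the methyl group and is double-bonded to O1. As drawn, O7 and C3 stand cis across the C5-C9 double bond. Read the chain from end to end and you pass O7, C9, C5, C3 and O1. O7 is bound to the acyl carbon, and O1 is bound to C3 alone. What happens along that chain? Four of its bonds change order. C5-C9 drops to a single bond, and C3-C5 rises to a double bond. O1-C3 drops to a single bond, and C9-O7 rises to a double bond. And what is new on the right? The product is again an enol ester, now with an aldehyde at the end of its chain. C6 bears O1, C3 bears the methyl group and O1, and C9 is the aldehyde carbon, with its hydrogen and O7. As drawn, O1 and C9 stand cis across the C3-C5 double bond. B3LYP-D3(BJ)/def2-SVP, gas phase, for energies, geometries and harmonic frequencies alike; in this class one molecule passes through the saddle point, and both barriers count from the reactant at its lowest located minimum. Vibrations keep half a quantum each even at absolute zero: the zero-point energy; its change on the way to the saddle point goes into the barrier. This reaction's barrier: 20.4 kcal/mol in electronic energy, 19.4 kcal/mol with zero-point energy; the correction is -1.0 kcal/mol. 213 reactions of the class are counted: their median correction is -0.5 kcal/mol, and four of five run from -0.9 kcal/mol to -0.3 kcal/mol. Taking 0.5 kcal/mol off the electronic barrier of each of these reactions gave the one with zero-point energy to within 0.4 kcal/mol in at least four cases in five: the margin to keep. What the median correction gives here, 19.9 kcal/mol, misses the computed 19.4 kcal/mol by 0.5 kcal/mol: outside the margin.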